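The bonds to make and break are named by the atom labels in this reaction: `CO[B:4](OC)[CH2:6]/[CH:8]=[CH:5]/Cl.[CH2:3]=[O:7]>>CO[B:4](OC)[O:7][CH2:3][C@H:5](Cl)[CH:8]=[CH2:6]`. The step drawn here, read from left to right, is an allylboration of an aldehyde. Which bonds are they? C5-C3 and B4-O7 form, and C6-B4 breaks. What do you have on the left? One molecule, `CO[B:4]([CH2:6]/[CH:8]=[CH:5]/Cl)OC`, has boron B4 carrying two methoxy groups and the methylene carbon C6. C6 is joined to C8, and C8 is double-bonded to C5, which bears the chlorine. The partner, `[CH2:3]=[O:7]`, is formaldehyde, with C3 double-bonded to O7. Now read the right-hand side, `[CH2:6]=[CH:8][C@@H:5](Cl)[CH2:3][O:7][B:4](OC)OC`. What happens to the double bonds? C8-C6 rises to a double bond, and C6 is now the methylene end of a vinyl group. C5-C8 drops to a single bond, and so does O7-C3. Which carbon takes up C3? It is C5, the one with the chlorine, and in the product C5 carries chlorine, hydrogen, C3 and C8, a stereocentre as drawn. And boron? B4 ends up with three oxygens: O7 and the two of the methoxy groups. The geometries are those optimised in the gas phase, and a solvent model enters by single-point energies on them; the zero of every barrier is the separated molecules; the barriers told here are electronic energies, all at B3LYP-D3(BJ)/def2-SVP. This step's barrier stands at 4.7 kcal/mol in the gas phase and at 5.6 kcal/mol in a conductor-like polarizable continuum model of toluene: a change of +0.9 kcal/mol. In the class as counted, 56 steps, the barrier shifts by a median of +0.7 kcal/mol, in eight of ten steps by +0.4 kcal/mol to +1.3 kcal/mol; this step is one of the counted; it lies within that span. Where a further step of this class comes in, to get the barrier in the conductor-like model of toluene, add 0.7 kcal/mol to the one in the gas phase, plus or minus 0.6 kcal/mol (so far does the span reach from its median); the margin speaks of the shift alone and leaves open whether the continuum model is right; the margin of this class is larger than half of its median shift (0.6 kcal/mol against 0.7 kcal/mol): in eight of ten counted steps the barrier shifts the same way, by +0.4 kcal/mol at one end and +1.3 kcal/mol at the other. Taking this step as the case, 4.7 kcal/mol plus 0.7 kcal/mol is 5.4 kcal/mol; the calculation in the conductor-like model of toluene gives 5.6 kcal/mol, so that 0.2 kcal/mol lies between the two, inside the margin; the barrier in the gas phase, left as it is, lies 0.9 kcal/mol from the value computed in the conductor-like model of toluene. The transition state computed for this step is a boat; the chair lies lower in energy.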